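In the reaction `C[SiH:2](C)[CH2:1]/[CH:9]=[CH:6]/F>>C[SiH:2](C)[C@H:6](F)[CH:9]=[CH2:1]`, the silicon atom Si2 carries two methyl groups and one hydrogen, and its fourth bond goes to C1, a methylene carbon. C1 is joined to C9, and C9 is doubly bonded to C6. C9 bears one hydrogen and no other substituent. C6 bears one hydrogen and one fluorine, and the fluorine is the one atom other than carbon, hydrogen and silicon in the molecule. The double bond of the reactant is drawn as the E isomer, with C1 and the fluorine on opposite sides of it. As drawn, from left to right, this step is a 1,3-silyl shift of an allylsilane.

The product holds the same atoms in a new connection: the two structures are isomers, and nothing enters or leaves. In the product Si2 is bonded to C6, which carries four different groups: the fluorine, its hydrogen, the dimethylsilyl group and the vinyl group made up of C9 and C1. C6 is thus a stereocentre, drawn as a single enantiomer, and the reactant has no stereocentre. C1 is now the terminal methylene carbon of a double bond, with two hydrogens as its only substituents. Four bonds change in this step. Si2-C6 forms, a new bond between silicon and the carbon that bears the fluorine. Si2-C1 breaks, and the silicon is parted from the methylene carbon. C1-C9 rises to a double bond. C9-C6 drops to a single bond. Silicon has four bonds at both ends of the step, and the bonds to its two methyl groups and its hydrogen stay as drawn. The fluorine stays on C6, and C9 keeps its hydrogen. The chain of three carbons stays intact, with C9 as its middle atom, and the silyl group ends on the opposite end of that chain.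

How far a bond has come means the share that it has made of its change in Wiberg bond order between the path's two ends; energies are electronic, at B3LYP-D3(BJ)/def2-SVP, in the gas phase, counted from the minimum at the reactant end of the path. This step's barrier is 56.0 kcal/mol and its reaction energy +5.7 kcal/mol. At the saddle point Si2-C6 measures 2.34 Å (bond order 0.24) and Si2-C1 measures 2.39 Å (bond order 0.24). At the saddle point the two forming and breaking bonds have come 50% of their way on the mean; its class, 45 steps computed alike, has a median of 52%, with eight of ten from 50% to 54%: this step lies at the lower edge of that span, within a point of its end. Cut in two at their median reaction energy, +4.2 kcal/mol, these steps part so: the less uphill half has its saddle points at a median of 51%, the other half at 53%: in this class the bonds have come less far at the saddle points of the less uphill steps; this step is of the more uphill half. Its class beside two others computed alike, in the order of their median reaction energies; each gives that median and the median of how far the bonds have come at the saddle points: a 1,3-dipolar cycloaddition of a nitrile oxide to an alkene, 1,474 steps: -34.6 kcal/mol, 26%; a 1,3-shift of a silyl group from carbon to oxygen, 56 steps: -7.7 kcal/mol, 54%; this step's class, 45 steps: +4.2 kcal/mol, 52%. Over the steps of this step's class the bond in Si2-C6's place is the further along at the saddle point in 0 of every 100, the one in Si2-C1's place in 100; in 0 the two are level or no call can be made; in this step Si2-C1 is the further along. Within 2 points of the median of this step's class: there lie eight of ten or more of its steps, and so much a next step of the class has to allow for; less far the less uphill that next step is. At the more reliable ωB97M-V/def2-TZVP the median reaction energy for the 1,3-dipolar cycloaddition of a nitrile oxide to an alkene would be about -45 kcal/mol in place of -34.6 kcal/mol.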